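Let us start with what stands on the board for both paths. We have two molecules, the nitrone `C/[CH:3]=[N+:2](/C)[O-:9]` and the alkyne `C[C:4]#[C:1]c1ccco1`. In the nitrone, C3 carries a methyl group and a hydrogen and is double-bonded to N2; N2 carries a methyl group and the formal positive charge; O9, attached to N2, carries the formal negative charge. In the alkyne, a triple bond joins C4 and C1; C4 carries a methyl group and C1 carries a furan ring. Either way, C3 and O9 each take one of the two alkyne carbons, and a ring of five atoms closes, made of O9, N2, C3, C1 and C4. C3-N2 drops to a single bond, and the new ring holds a double bond between the two alkyne carbons.

What stays open is the pairing, as the alkyne has two different ends. On path 2 the reaction runs as `C/[CH:3]=[N+:2](/C)[O-:9].C[C:4]#[C:1]c1ccco1>>C[C@H:3]1[N:2](C)[O:9][C:4](C)=[C:1]1c1ccco1`. C3-C1 forms and O9-C4 forms, which puts the furan-bearing carbon on C3 and the methyl-bearing carbon on O9. On path 1 it runs as `C/[CH:3]=[N+:2](/C)[O-:9].C[C:4]#[C:1]c1ccco1>>C[C@@H:3]1[N:2](C)[O:9][C:1](c2ccco2)=[C:4]1C`. C3-C4 forms and O9-C1 forms, which puts the methyl-bearing carbon on C3 and the furan-bearing carbon on O9.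

Three questions go up on the board. How far have the new bonds come at each transition state? How high is each barrier? What sets the two transition states apart?

For the opening question we need a measure: bond orders are Wiberg bond orders in the IAO basis, at B3LYP-D3(BJ)/def2-SVP. We walk path 2 from the two molecules toward the ring. C3-C1 stands at 31% of its change in bond order at the transition state of path 2, and O9-C4 stands at 30% of its change in bond order. Now the same walk along path 1. C3-C4 stands at 37% of its change in bond order at the transition state of path 1, and O9-C1 stands at 24% of its change in bond order.

We turn to energies, with a word on the convention: the level is ωB97M-V/def2-TZVP//B3LYP-D3(BJ)/def2-SVP in the gas phase, the energies are given in electronic energy and a barrier is counted from the separated molecules, unless something else is named. With both paths side by side on the board, going from path 2 to path 1 raises the barrier in electronic energy above the separated molecules at ωB97M-V/def2-TZVP//B3LYP-D3(BJ)/def2-SVP in the gas phase by 5.3 kcal/mol, from 11.9 kcal/mol to 17.2 kcal/mol. For the verdict, path 2 is favoured over path 1, of the paths computed.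

Now the saddle points themselves. Has one path come further than the other when it reaches the top? The mean share of their change in bond order that the two forming bonds have made at the transition state of path 2, 30%, and that at the transition state of path 1, 31%, are about the same. Where do they stand on the way from the molecules to the ring? The transition state is early in both paths. Do the two new bonds of a path grow evenly? We put a number on that with the synchronicity: the synchronicity at the transition state of path 1, 0.78, is smaller than that at the transition state of path 2, 0.98.

Then the products, two isomeric rings with the furan ring in different positions. For these two rings, the reaction energy in electronic energy between the separate, relaxed molecules of the two sides at ωB97M-V/def2-TZVP//B3LYP-D3(BJ)/def2-SVP in the gas phase on path 2, -51.7 kcal/mol, is lower than that on path 1, -47.6 kcal/mol.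

One more pair of barriers goes on the board, from the method that supplied the geometries: the barrier in electronic energy above the separated molecules at B3LYP-D3(BJ)/def2-SVP in the gas phase on path 2, 7.0 kcal/mol, is lower than that on path 1, 11.7 kcal/mol.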